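`C=C(C)[C:9](=O)[C:8](=[O:1])[NH:3]O`

Question: for the step drawn below, how high is the barrier, and what margin goes with a further step of its class?

C9 is a ketone carbon bearing an isopropenyl group, and it is bonded to C8, the carbonyl carbon of a hydroxamic acid group, whose nitrogen N3 bears one hydrogen and a hydroxyl group: `C=C(C)[C:9](=O)[C:8](=[O:1])[NH:3]O>>[O+:1]#[C-:8].C=C(C)[C:9](=O)[NH:3]O`.

A carbon-nitrogen bond forms, a carbon-carbon bond breaks, a carbon-nitrogen bond breaks and a carbon-oxygen double bond becomes a triple bond: this step and the other members of its class, steps that start from one molecule, taken from a public data set and computed anew, share this pattern of bonds. Membership goes by the changing bonds and by which of them share an atom, not by what else the molecule bears; the largest member has 10 non-hydrogen atoms.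

The reactant is one open-chain molecule, and C8 stands between C9 and N3 with O1 as its double-bonded oxygen. C9-C8 breaks and N3-C8 breaks; these are the two single bonds of C8. N3-C9 forms in the same step. C8-O1 rises to a triple bond, and the carbon monoxide that results carries a negative formal charge on C8 and a positive one on O1. The other product is again a hydroxamic acid: its carbonyl carbon is C9, which now bears N3 in place of C8, next to its oxygen and the isopropenyl group. At the saddle point, C9, C8 and N3 form a ring of three atoms, and O1 lies outside it.

Measured from the minimum at the reactant end of the path, the two barriers share one level, B3LYP-D3(BJ)/def2-SVP, which also gave geometries and harmonic frequencies; the gas counts as ideal, 1 atm, 298.15 K; in this class one molecule passes through the saddle point. Zero-point energy, thermal enthalpy and entropy all change on the way up; the first two changes, and minus the temperature times the third, make the electronic barrier a free energy of activation. This step has an electronic barrier of 70.1 kcal/mol; in free energy it stands at 68.3 kcal/mol: a correction of -1.8 kcal/mol. Four in five of 61 counted steps of the class show a correction from -3.4 kcal/mol to -1.4 kcal/mol, median -2.4 kcal/mol; this step's correction lies inside that range. With 2.4 kcal/mol taken off, the electronic barrier met the barrier in free energy within 1.0 kcal/mol in at least four of five counted steps; the same serves for a further step of the class. Applied here the rule yields 67.7 kcal/mol, the calculation 68.3 kcal/mol; that leaves 0.6 kcal/mol, which is inside the margin.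

How often such an estimate holds was counted on some computed cases of the class; for further cases it may hold less often.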